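The drawn step is `C(NC(=O)c1ccc(cc1)-[c:2]1[n:5][n:7][c:11](C)[n:9][n:10]1)C(CCN)(C)C.[C@H]12C[C@H](CC1)[CH:8]=[CH:6]2>>c1cc(C(NCC(C)(CCN)C)=O)ccc1[C@@:2]12[N:10]=[N:9][C@@:11]([C@H:6]3[C@H]4C[C@H](CC4)[C@@H:8]23)(C)[N:7]=[N:5]1`. The forecaster saw the structures, the bonds that change, the method and what was asked, but no number. The forecaster reasoned that the electron-poor tetrazine ring would act through C2 and C11 on the alkene carbons C6 and C8. Both new bonds should form in a single event. The forecaster reasoned that the norbornene would be a very good partner because its pyramidalised alkene would come predistorted. The forecaster thought that the tetrazine ring would have a low-lying acceptor orbital and would pay only a modest distortion cost. The transition state should therefore be early, with long forming bonds.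

The forecaster expected a small electronic barrier because dispersion attraction between the partners would offset much of the distortion energy. It reasoned that entropy would not enter such a barrier. Methyl donation and the partial loss of aryl conjugation should raise the barrier slightly compared with an unsubstituted or strongly activated tetrazine.

The forecaster judged that the two different substituents would make the transition state mildly asynchronous. It reasoned that the methyl-bearing C11 would be less hindered than the aryl-bearing C2. It also argued that C2 could retain conjugation with the aryl ring for longer and could stabilise developing charge or radical character. The forecaster concluded that C11-C6 would be the shorter forming bond and that C2-C8 would be the longer one.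

In kind, the step is a cycloaddition of an alkene to a tetrazine, as far as the bicycle that still holds nitrogen. In the reactants, C2 bears the aryl ring and C11 the methyl group, while C6 and C8 are the doubly bonded pair of the norbornene. In the product, C2 is bonded to C8 and C11 to C6; N7-N5 and N10-N9 are drawn as double bonds, and C8-C6 is a single bond.

The origin of both geometries and energies is OrbMol v2 (a neural network potential). The potential was trained to match ωB97M-V/def2-TZVPD. A small network taught on related steps at the potential's target DFT level corrected both geometries and energies. Barriers count from the isolated molecules, in gas-phase electronic energy. Between the two sides of the drawn step lies a -28.6 kcal/mol reaction energy between the separated, relaxed molecules of both sides. The step faces a barrier that comes to 8.2 kcal/mol. The blind forecast of 8.0 kcal/mol for the barrier lay 0.2 kcal/mol too low. The path was followed from a single starting conformer.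

Next come the bonds of the saddle point. Bond orders (Wiberg) and charges were taken from GFN2-xTB. The alkene unit of the norbornene shows a bond order of 1.52 for C8-C6 at the transition state. Around C2, the ring of the substrate has a bond order of 1.25 for N5-C2 and a bond order of 1.21 for C2-N10. Around C11, the same ring has a bond order of 1.25 for C11-N7 and a bond order of 1.22 for C11-N9. The two nitrogen pairs of the ring show a bond order of 1.51 for N7-N5 and a bond order of 1.56 for N10-N9. The two new bonds appear with a bond order of 0.27 for C2-C8 and a bond order of 0.30 for C11-C6.

Distances complete the picture. The product has C2-C8 measuring 1.56 Å at the end of the path and a C11-C6 distance of 1.55 Å at the end of the path. The optimised saddle point has a C2-C8 separation of 2.19 Å. The forecast of 2.32 Å for C2-C8 lay 0.13 Å too long. The remaining new bond comes in with C11-C6 measuring 2.15 Å at the saddle. The guess of 2.20 Å for C11-C6 turned out 0.05 Å too long.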